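What has to be made and broken when `[CH3:1][OH:7].N#Cc1cccc([N:3]=[CH2:4])c1>>[CH2:1]=[O:7].N#Cc1cccc([NH:3][CH3:4])c1` runs from left to right?

As drawn, from left to right, this step is an uncatalysed transfer of two hydrogens from an alcohol to an imine.

Two bonds form, H1-C4 and H7-N3, and two break, H1-C1 and O7-H7. Methanol, on the left, supplies both hydrogens: H7 sits on its oxygen O7, and H1 is one of the three hydrogens on its carbon C1. The partner is an imine: N3 is double-bonded to the methylene carbon C4, which carries two hydrogens, and the other neighbour of N3 is a benzene ring. That ring holds a cyano group meta to N3. In the same step, C1-O7 rises to a double bond and C4-N3 drops to a single bond. The products are formaldehyde and a secondary amine, in which N3 now bears the former H7 and C4, with the former H1 as its third hydrogen, is a methyl carbon.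

Counted from the separated molecules: electronic energies, gas phase, geometries from B3LYP-D3(BJ)/def2-SVP throughout. +11.8 kcal/mol: by so much this step's barrier moves from B3LYP-D3(BJ)/def2-SVP, 17.0 kcal/mol, to ωB97M-V/def2-TZVP, 28.8 kcal/mol. Among the 92 steps of its class computed alike the median move is +10.8 kcal/mol; between +10.2 kcal/mol and +11.9 kcal/mol lie eight of ten: this step lies inside that span. Add the class's median to a barrier at B3LYP-D3(BJ)/def2-SVP: in eight of ten or more of these steps the sum lay within 1.1 kcal/mol of the barrier at ωB97M-V/def2-TZVP; on a next step of the class allow for as much. This step's own barriers, 17.0 kcal/mol at B3LYP-D3(BJ)/def2-SVP and 28.8 kcal/mol at ωB97M-V/def2-TZVP, differ by 11.8 kcal/mol; the class's median added gives a sum of 27.8 kcal/mol, 1.0 kcal/mol away: within the allowance. This step is one of the 92 steps counted.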